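Student: This chain ends in a ketene and the product is a ring, so what actually happens on the way from one to the other?

Tutor: Where between chain and ring does the saddle point lie, and how high is it? Begin with the drawing: `C/[CH:5]=[CH:3]/[CH:9]=[CH:1]\[C:4](c1ncco1)=[C:8]=O>>C[C@H:5]1[CH:3]=[CH:9][CH:1]=[C:4](c2ncco2)[C:8]1=O`

On the left stands an open chain. C8 is the ketene carbon, doubly bonded to oxygen and to C4. C4 carries a five-membered ring holding nitrogen and oxygen, and C4 is also joined to C1. From C1 the chain runs through C9 and C3 to C5, which carries a methyl group. On the right stands a six-membered carbon ring with a ketone.

The step drawn here, read from left to right, is a six-electron ring closure of a dienylketene to a cyclohexa-2,4-dienone.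

The drawing marks one bond that forms, C8-C5, joining the ketene carbon to the carbon that bears the methyl group, and it marks none that breaks. Around the new ring, C4-C1 rises to a double bond, and C9-C3 rises to a double bond. C8-C4 drops to a single bond, as do C1-C9 and C3-C5.

How long is the new bond at the saddle point? How have the bonds along the chain moved by then? Does charge pass between C8 and C5?

The optimised structure has a C8-C5 distance of 2.23 Å at the transition state, set against a C8-C5 distance of 1.54 Å at the product end of the path. By bond order is meant the Wiberg bond order in the IAO basis, by charge the IAO charge, at B3LYP-D3(BJ)/def2-SVP. The new bond shows a bond order of 0.27 for C8-C5 at the transition state, and C8-C5 stands at 26% of its change in bond order. Along the chain, the two bonds bound for double-bond character show a bond order of 1.20 for C4-C1 and a bond order of 1.24 for C9-C3. The three bound for single-bond character show a bond order of 1.39 for C8-C4, a bond order of 1.61 for C1-C9 and a bond order of 1.58 for C3-C5.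

On the charges, the calculation has C8 with a charge of 0.46 e at the reactant end of the path and C8 with a charge of 0.39 e at the transition state. At the other end of the new bond it has C5 with a charge of -0.12 e at the reactant end of the path and C5 with a charge of -0.15 e at the transition state.

That settles the place on the path: the saddle point is early, and the path has a single stage.

Now the height. The level is ωB97M-V/def2-TZVP//B3LYP-D3(BJ)/def2-SVP in the gas phase and the energies are given in electronic energy, unless something else is named; a barrier is counted from the minimum at the reactant end of the path. The climb comes out as a barrier of 8.9 kcal/mol in electronic energy above the minimum at the reactant end of the path at ωB97M-V/def2-TZVP//B3LYP-D3(BJ)/def2-SVP in the gas phase.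

Does a surrounding medium change that height? Going from the gas phase to the SMD (solvation model based on density) continuum model of acetonitrile at B3LYP-D3(BJ)/def2-SVP, in electronic energy, moves the barrier, counted from the reactant at its lowest located minimum, by 0.6 kcal/mol, which counts as about the same.

And where does the step end? The ring closes with a reaction energy of -26.6 kcal/mol in electronic energy between the minima at the two ends of the path at ωB97M-V/def2-TZVP//B3LYP-D3(BJ)/def2-SVP in the gas phase.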